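`O[CH:8]=[O:7].C[CH2:2][OH:6]`

Which of H2-C8, H6-O7, C2-H2 and O6-H6 are made and which are broken in `O[CH:8]=[O:7].C[CH2:2][OH:6]>>C[CH:2]=[O:6].O[CH2:8][OH:7]`? The class of this step gathers steps that start from two molecules, drawn from a public data set and recomputed alike, in each of which, as here, a carbon-hydrogen bond forms, a hydrogen-oxygen bond forms, a carbon-hydrogen bond breaks, a hydrogen-oxygen bond breaks, a carbon-oxygen single bond becomes a double bond and a carbon-oxygen double bond becomes a single bond. In the steps of one class the same bonds change and the same ones share an atom; the members have at most 9 non-hydrogen atoms.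

What are the two starting molecules? They are formic acid, `[O:7]=[CH:8]O`, and ethanol, `C[CH2:2][OH:6]`. In formic acid, C8 bears one hydrogen, a hydroxyl group and O7, which is doubly bonded to it. In ethanol, C2 bears a methyl group, two hydrogens, one of which is H2, and O6, which carries H6.

What happens to the two named hydrogens? C2-H2 breaks and H2-C8 forms, which carries H2 from the carbon of ethanol to the carbon of the acid. O6-H6 breaks and H6-O7 forms, which carries H6 from the oxygen of ethanol to the carbonyl oxygen of the acid. C2-O6 rises to a double bond, and C8-O7 drops to a single bond.

Which atoms take part at the saddle point? There the reacting atoms form a ring of six atoms: C2, H2, C8, O7, H6 and O6.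

What comes out? The products are acetaldehyde, `C[CH:2]=[O:6]`, and methanediol, `O[CH2:8][OH:7]`. C2 now bears one hydrogen beside its methyl group, and C8 now bears two hydrogens and two hydroxyl groups.

Gas phase, electronic energies, barriers from the separated molecules; the geometries come from B3LYP-D3(BJ)/def2-SVP. Between M06-2X/def2-TZVP and ωB97M-V/def2-TZVP this step's barrier moves by +1.5 kcal/mol: from 37.3 kcal/mol to 38.8 kcal/mol. The class's own record, 30 steps computed alike: a median move of +1.1 kcal/mol, eight of ten from +0.3 kcal/mol to +1.7 kcal/mol: this step lies inside that span. In eight of ten or more of these steps the class's median, added to the barrier at M06-2X/def2-TZVP, gave the barrier at ωB97M-V/def2-TZVP to within 0.8 kcal/mol: on a next step of the class computed alike allow for that much. If nothing is added, this step's barrier at M06-2X/def2-TZVP is 1.5 kcal/mol off the one at ωB97M-V/def2-TZVP; the sum with the median, 38.4 kcal/mol, is 0.4 kcal/mol off, within the allowance. This step belongs to the 30 steps counted.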